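`C1CO[B:2]([CH2:9][CH:7]=[CH2:1])O1.C=C[CH:8]=[O:3]`

Two bonds have to be made, C1-C8 and B2-O3, and one has to be broken, C9-B2, in this reaction: `C1CO[B:2]([CH2:9][CH:7]=[CH2:1])O1.C=C[CH:8]=[O:3]>>C=C[C@@H:8]([CH2:1][CH:7]=[CH2:9])[O:3][B:2]1OCCO1`.

The step drawn here, read from left to right, is an allylboration of an aldehyde.

What stands on the left? The boron compound has B2 in a five-membered ring with two oxygen atoms and two methylene carbons. B2 also bears C9, the methylene end of a chain of three carbons. C7 is the middle carbon of that chain, and C1 is its far end, joined to C7 by a double bond. The second molecule is an aldehyde: C8 carries O3 by a double bond, one hydrogen and a vinyl group.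

What stands on the right? There is one molecule. B2 is bonded to three oxygen atoms, O3 and the two of the ring, and O3 links it to C8. C8 bears O3, its hydrogen, the vinyl group and C1, four different groups, and the drawing gives it one configuration.

What becomes of the double bonds at the reacting atoms? O3-C8 drops to a single bond, and so does C1-C7. C7-C9 rises to a double bond, which leaves C9 as the methylene end of the chain on C8.

Each reaction energy is taken between the separate, relaxed molecules of the two sides; all energies are electronic energies in the gas phase; both levels are run on one set of geometries, from B3LYP-D3(BJ)/def2-SVP.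

The reaction energy of this step is -33.8 kcal/mol at B3LYP/def2-SVP, -40.3 kcal/mol at B3LYP-D3(BJ)/def2-SVP; that is a shift of -6.5 kcal/mol.

In this class, with 98 steps counted, shifts run from -7.0 kcal/mol to -4.7 kcal/mol in eight cases of ten, with a median of -5.9 kcal/mol; among those counted, this step lies inside that span.

On a further step of the class, take 5.9 kcal/mol off the value at B3LYP/def2-SVP, and the result estimates that step's reaction energy at B3LYP-D3(BJ)/def2-SVP, give or take 1.2 kcal/mol, that span's farthest reach from its median; the margin is on the shift between the two levels alone, not on how accurate either level is.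

Worked on this step, -33.8 kcal/mol less 5.9 kcal/mol makes -39.7 kcal/mol, against -40.3 kcal/mol at B3LYP-D3(BJ)/def2-SVP, a gap of 0.6 kcal/mol, inside the margin.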